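The forecaster thought of sulfoxides the moment the structures appeared. Those structures are `C[CH2:5][S:8][S@@:1](c1cccc(Cl)c1)=[O:2]>>C[CH:5]=[S:8].Clc1cccc([S:1][OH:2])c1`. The step drawn here, read from left to right, is a syn elimination of a thiosulfinate over five centres, giving a thiocarbonyl compound and a sulfenic acid.

Take the left side as a chemist reads a bottle label. S1 carries the oxygen O2, an aryl ring with a chlorine on it, and S8. S8 carries an ethyl group, attached through C5, and C5 holds H5 and a methyl group. The right side has come apart into two molecules. In the small one, C5-S8 rises to a double bond. The other keeps the aryl ring on S1, S1-O2 drops to a single bond, and O2 now carries the former H5. Across the arrow, H5-O2 is the new bond, while H5-C5 breaks and S8-S1 breaks. Five atoms take part in the change: H5, C5, S8, S1 and O2. The aryl ring and the methyl group keep all their bonds.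

The forecaster reasoned that O2 would act as an internal base and take H5 from C5. It judged the sulfur-sulfur single bond to be long and weak next to a carbon-sulfur bond. It also expected the new carbon-sulfur double bond to form more reluctantly than a carbon-carbon one. It thought the weak leaving bond would lower the climb, and it thought the reluctant double bond would raise it. The methyl group should help the new double bond a little. The chlorine should help the cleavage only slightly, because its effect would be relayed through the ring. The forecaster concluded that the barrier would lie somewhat below that of a sulfoxide elimination. For the geometry, the hydrogen transfer and the sulfur-sulfur cleavage should run roughly in step. The forecaster pictured the carbon-hydrogen bond stretched and the sulfur-sulfur bond opened up from its starting length. It reasoned that the bond orders would stand midway, and that the transition state would be central.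

Now to the calculated structures. The saddle point has a single imaginary frequency of 1343i cm-1. Of the stretching of the three forming and breaking bonds in the imaginary mode, H5-C5 makes up 51%, and of the stretching of the three forming and breaking bonds in the imaginary mode, H5-O2 makes up 49%. Of the stretching of the three forming and breaking bonds in the imaginary mode, S8-S1 makes up 0%.

Start with the bond that gives up its hydrogen. The optimised structures have an H5-C5 distance of 1.10 Å at the reactant end of the path and an H5-C5 distance of 1.37 Å at the transition state. The forecast of 1.38 Å for H5-C5 turned out 0.01 Å too long, which counts as a hit. On the receiving side, the path passes through an H5-O2 distance of 1.23 Å and an H5-O2 distance of 0.99 Å at the product end of the path.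

Now the sulfur-sulfur bond. Here the computed path has an S8-S1 distance of 2.20 Å at the reactant end of the path and an S8-S1 distance of 2.62 Å at the transition state. The forecast of 2.55 Å for S8-S1 turned out 0.07 Å too short, which counts as a hit.

Next comes the height of the climb. For these energies, unless something else is named, barriers are counted from the minimum at the reactant end of the path and given in electronic energy, in the gas phase, at ωB97M-V/def2-TZVP//B3LYP-D3(BJ)/def2-SVP. With the saddle point and the minima on both sides kept as optimised at B3LYP-D3(BJ)/def2-SVP, the barrier in electronic energy above the minimum at the reactant end of the path in the gas phase comes to 17.4 kcal/mol at B3LYP-D3(BJ)/def2-SVP, 21.8 kcal/mol at M06-2X/6-311+G(d,p), 22.6 kcal/mol at M06-2X/6-31G(d), 20.9 kcal/mol at ωB97X-D/def2-SVP and 29.5 kcal/mol at ωB97M-V/def2-TZVP. The blind forecast of 27.0 kcal/mol for the barrier in electronic energy above the minimum at the reactant end of the path at ωB97M-V/def2-TZVP//B3LYP-D3(BJ)/def2-SVP in the gas phase turned out 2.5 kcal/mol too low. Over the whole step, the calculation arrives at a 10.7 kcal/mol reaction energy in electronic energy between the minima at the two ends of the path at ωB97M-V/def2-TZVP//B3LYP-D3(BJ)/def2-SVP in the gas phase.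

A chemist picking a solvent will ask about the medium next. Going from the gas phase to the SMD (solvation model based on density) continuum model of toluene at B3LYP-D3(BJ)/def2-SVP, in electronic energy, moves the barrier, counted from the reactant at its lowest located minimum, by 0.2 kcal/mol: the two values count as about the same. Going from the gas phase to the SMD (solvation model based on density) continuum model of acetonitrile at B3LYP-D3(BJ)/def2-SVP, in electronic energy, moves the barrier, counted from the reactant at its lowest located minimum, by 0.3 kcal/mol: the two values count as about the same.

That leaves the look of the transition state. For this question, by bond order is meant the Wiberg bond order in the IAO basis, by charge the IAO charge, at B3LYP-D3(BJ)/def2-SVP. The sulfinyl sulfur has 0.98 e on S1 at the reactant end of the path and 0.70 e on S1 at the transition state. Its oxygen has -0.81 e on O2 at the reactant end of the path and -0.64 e on O2 at the transition state. The travelling hydrogen carries 0.14 e on H5 at the reactant end of the path and 0.24 e on H5 at the transition state. The three bonds drawn as changing show H5-O2 with a bond order of 0.45, H5-C5 with a bond order of 0.43 and S8-S1 with a bond order of 0.38. The carbon-sulfur bond shows C5-S8 with a bond order of 1.38. H5-O2 has made 58% of its change in bond order, H5-C5 has made 55% of its change in bond order and S8-S1 has made 51% of its change in bond order. H5-C5 and S8-S1 are about equally far along at the transition state, and the three forming and breaking bonds have made 55% of their change in bond order on average at the transition state. The structure has a synchronicity of 0.97 at the transition state. The blind forecast that the transition state would be central holds: this is a central transition state.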